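`[CoH:4]<-1(<-[P:2](c2ccccc2)(c2ccccc2)c2ccccc2)(<-[CH:1](CNc2sc(c(N)n2)C(=O)c2ccccc2)=[CH2:5]1)(<-[C-]#[O+])<-[C-]#[O+]`

We begin with what stays put on both sides of the step: the thiazole ring with its amino and benzoyl groups, hanging from C1 through a methylene and an amine nitrogen. `[CoH:4]<-1(<-[P:2](c2ccccc2)(c2ccccc2)c2ccccc2)(<-[CH:1](CNc2sc(c(N)n2)C(=O)c2ccccc2)=[CH2:5]1)(<-[C-]#[O+])<-[C-]#[O+]>>[Co:4](<-[C-]#[O+])([C@@H:1]([CH3:5])CNc1sc(c(N)n1)C(c1ccccc1)=O)(<-[C-]#[O+])<-[P:2](c1ccccc1)(c1ccccc1)c1ccccc1`. Arrows in the drawing mark ligand atoms that lend electrons to the metal, and arrows from neighbouring carbons stand together for one side-on hold. At the start Co4 carries triphenylphosphine and two carbon monoxide ligands. Co4 also carries H4 directly, and C1 and C5 are the alkene carbons. As drawn, the step is an insertion of an alkene into a cobalt-hydrogen bond that gives the branched alkyl. C5-H4 forms, and Co4-H4 and Co4-C5 pass into an agostic contact. On the right of the drawing, C1 sits on Co4 and C5 is a methyl group on C1. The neural network potential OrbMol v2 provided both geometries and energies; OrbMol v2 aims to copy ωB97M-V/def2-TZVPD, and a small network trained at that level on similar steps corrected geometries and energies alike.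

Now we ask what the drawing leaves open. How many ligand arrangements do we have in hand? One arrangement of the ligands was computed. Which spin state do we carry? All three points were treated with paired spins, as a singlet. Did we test any other site in the molecule? No other reactive group of the molecule was examined. Where does P2 stand on Co4? On Co4, P2 starts beside H4, and at the end it still stands beside H4. How does the alkene sit at the outset? The alkene starts lined up with the bond from Co4 to H4. What holds H4 once the step is done? At the end H4 and C5 are held by Co4 in an agostic contact that is not drawn.

We follow the moving hydrogen first. At the saddle point C5-H4 is 1.65 Å, after the step 1.16 Å. At the saddle point Co4-H4 stands at 1.49 Å; it is 1.47 Å before the step and 1.74 Å after the step. At the transition state the angle Co4-H4-C5 comes to 85°. Then we turn to the carbons and the phosphine. Co4-C5 moves from 2.21 Å before the step to 2.12 Å at the transition state and to 2.20 Å after the step. At the saddle point Co4-C1 is 2.08 Å, after the step 1.95 Å. At the transition state C1-C5 measures 1.40 Å; it is 1.36 Å before the step and 1.50 Å after the step. At the transition state Co4-P2 stands at 2.21 Å; it is 2.20 Å before the step and 2.24 Å after the step.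

The scale is gas-phase electronic energy, from the starting form. We read off a 2.3 kcal/mol barrier. A single starting conformer underlies the barrier. The step ends 7.8 kcal/mol below its start, and we note a return barrier of 10.1 kcal/mol. In one direction, forward or back, the barrier lies near the method's error. Electronic energies include no zero-point energy, and a hydrogen moves in this step. The drawing fixed which carbon ends on cobalt, and the calculation did not choose it.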